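`C[C@@:2]1(c2ncco2)[CH2:6][C:5](=O)[O:7]1`

Two groups sit on C2 of the reactant, a methyl group and an oxazole ring, and the step as drawn is `C[C@@:2]1(c2ncco2)[CH2:6][C:5](=O)[O:7]1>>C[C:2](c1ncco1)=[CH2:6].O=[C:5]=[O:7]`. The step drawn here, read from left to right, is a loss of carbon dioxide from a beta-lactone ([2+2] cycloreversion to an alkene). The oxazole ring is joined to C2 through its carbon that lies between the ring nitrogen and the ring oxygen. C2 bears no hydrogen: its four bonds go to the methyl carbon, to that oxazole carbon, to C6 and to O7, and it is drawn as a stereocentre. C6 is a methylene carbon with two hydrogens, and it links C2 to C5. C5 is the carbonyl carbon of the ester group in the ring; it holds a doubly bonded oxygen outside the ring and a single bond to O7. The four-membered ring has the members C2, C6, C5 and O7, in that order, so C2 and C5 stand opposite each other across it. No bond of the oxazole ring changes as drawn. Two bonds break in the step, C6-C5 and C2-O7, and these are opposite edges of the four-membered ring. On the product side, C6-C2 rises to a double bond, which gives the alkene `[CH2:6]=[C:2](C)c1ncco1`, with a methylene end at C6 and with the methyl group and the oxazole ring still on C2. O7-C5 rises to a double bond, which gives carbon dioxide, `O=[C:5]=[O:7]`, where C5 now bears two oxygens.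

Electronic energies in the gas phase, barriers from the reactant at its lowest located minimum; both levels on geometries from B3LYP-D3(BJ)/def2-SVP. The barrier of this step: 28.9 kcal/mol at B3LYP-D3(BJ)/def2-SVP; 26.1 kcal/mol at B3LYP-D3(BJ)/def2-TZVP; the move, -2.8 kcal/mol. That move has a median of -3.1 kcal/mol in its class (166 steps computed alike) and runs from -3.9 kcal/mol to -2.3 kcal/mol in eight of ten: this step lies inside that span. A next step of this class computed alike: its barrier at B3LYP-D3(BJ)/def2-SVP plus the class's median, give or take 0.8 kcal/mol, is what to expect at B3LYP-D3(BJ)/def2-TZVP: it held in eight of ten or more of these steps. Tried on this step: 25.8 kcal/mol expected, 26.1 kcal/mol found at B3LYP-D3(BJ)/def2-TZVP: off by 0.3 kcal/mol, inside the allowance. B3LYP-D3(BJ)/def2-TZVP puts this step's barrier too low: on the same geometries ωB97M-V/def2-TZVP gives 37.6 kcal/mol.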